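`C=C/[CH:2]=[CH:7]\[CH:6]=[CH:4]/[CH2:5]c1ccoc1>>C=C[CH2:2]/[CH:7]=[CH:6]\[CH:4]=[CH:5]\c1ccoc1`

`C=C/[CH:2]=[CH:7]\[CH:6]=[CH:4]/[CH2:5]CO>>C=C[CH2:2]/[CH:7]=[CH:6]\[CH:4]=[CH:5]\CO`

Read from left to right, both reactions drawn here are of one class: each is a [1,5]-sigmatropic hydrogen shift.

Same in both: an open chain of seven carbons with three conjugated double bonds, so each reactant is a conjugated triene. A terminal vinyl group sits on C2, C2 is double-bonded to C7, C7 is single-bonded to C6, C6 is double-bonded to C4, and C4 is single-bonded to C5, the saturated carbon of the chain. C5 carries two hydrogens, and one of them is H5. In the one step drawn, H5-C5 breaks and H5-C2 forms, so the hydrogen passes from one end of the stretch C5, C4, C6, C7, C2 to the other. Along that stretch, C7-C2 drops to a single bond, C6-C7 rises to a double bond, C4-C6 drops to a single bond and C5-C4 rises to a double bond. The one group that is changed stands on C5, the atom that loses the bond to H5: the 3-furyl member has a furan ring there, the hydroxymethyl member a carbon bearing a hydroxyl group. That furan ring has five atoms, four carbons and one oxygen, and joins the chain through a ring carbon one atom removed from the oxygen. Each product is a conjugated diene running over C7, C6, C4 and C5, with the group still on C5; C2 ends as a methylene carrying the vinyl group.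

The zero of both barriers is the reactant at its lowest located minimum; gaps of 1.0 kcal/mol or less are left uncalled; all barriers here come from one level, B3LYP-D3(BJ)/def2-SVP, in the gas phase; each structure is optimised at B3LYP-D3(BJ)/def2-SVP, and the harmonic frequencies are computed on it at the same level; a free energy here means 298.15 K and an ideal gas at 1 atm for every molecule.

In electronic energy, the 3-furyl member has a barrier of 36.4 kcal/mol and the hydroxymethyl member one of 43.0 kcal/mol: the two lie 6.6 kcal/mol apart, and the 3-furyl member has the lower barrier.

The barriers in free energy are 35.0 kcal/mol for the 3-furyl member and 39.9 kcal/mol for the hydroxymethyl member, a gap of 4.9 kcal/mol with the 3-furyl member as the lower.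

Going from electronic energy to free energy, the barrier of the 3-furyl member moves by -1.4 kcal/mol, that of the hydroxymethyl member by -3.1 kcal/mol: the gap (the hydroxymethyl member's barrier less the 3-furyl member's) goes from +6.6 kcal/mol to +4.9 kcal/mol and so moves by 1.7 kcal/mol.

Among 243 counted pairs that 139 reactions of the class form, a barrier's move has a median size of 1.7 kcal/mol, a gap's move one of 0.3 kcal/mol, and eight of ten gaps move by no more than 0.7 kcal/mol; taken over the 113 pairs whose gap is called in electronic energy: the same order in free energy in 102, the other order in none, too close to call in 11; this pair is among those counted.

With a further pair of the class in view, take the gap in electronic energy as the estimate of the gap in free energy, usually to within 0.7 kcal/mol; a barrier by itself moves by 1.7 kcal/mol in the median, at least twice as far as a gap (0.3 kcal/mol); what is counted is what the change of the kind of energy does to a pair's gap, not the error of the harmonic treatment.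

With 1.7 kcal/mol, the move of this pair's gap lies beyond the allowance of 0.7 kcal/mol; the order of the two holds, with the 3-furyl member the lower in electronic energy as in free energy.

How often such an estimate holds was counted on some computed cases of the class; for further cases it may hold less often.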